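Question: how does the transfer of two hydrogen atoms from `C=CC` to `O=C(O)O` run along its path, and how high is the barrier?

The structures as drawn come first. In the labelled propene, `C=[CH:5][CH3:1]`, C1 is the methyl carbon and carries H1. C5 is the inner carbon of the double bond and carries H5; its other neighbour is an unlabelled methylene end. In the labelled carbonic acid, `O[C:8](O)=[O:9]`, C8 bears two hydroxyl groups and is doubly bonded to O9. The whole change is `O[C:8](O)=[O:9].C=[CH:5][CH3:1]>>C=[C:5]=[CH2:1].O[CH:8](O)[OH:9]`. Two bonds to hydrogen are lost on the hydrocarbon side: C1-H1 breaks, and C5-H5 breaks. On the acid side H1-O9 forms and H5-C8 forms. C1-C5 rises to a double bond, which leaves `C=[C:5]=[CH2:1]`, and C8-O9 drops to a single bond, which leaves `O[CH:8](O)[OH:9]`. The reacting atoms C1, H1, O9, C8, H5 and C5 close a ring of six atoms at the transition state.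

What would one expect from these structures alone? The forecaster reasoned that taking two hydrogens off propene to reach a cumulated diene should be costly. It reasoned that saturating the carbonyl carbon would give up the delocalization over three oxygens, so the acid side should pay back too small an amount to help. The forecaster concluded that the transition state would have to stand at least at the height of the products, with an added cost expected for holding two hydrogens in bridging positions at once. The forecaster inferred that the transition state should look like the products and would therefore be late. On the sequence, the forecaster judged the methyl bond to hydrogen to be the weaker of the two and expected O9 to take up a proton readily. It reasoned that H1 would move as a proton ahead of H5, and that the negative charge built up on the carbon chain would then push H5 as a hydride onto C8. The path was thus expected to show two stages around one transition state.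

Now the path itself, with two conventions stated at the outset. On the energies, unless something else is named, an energy here is an electronic energy at B3LYP-D3(BJ)/def2-SVP in the gas phase, and a barrier is counted from the complex of the two partners. On the bonds, the bond orders are of Wiberg's kind, in the IAO basis and the charges are IAO charges.

The place to look in the opening part of the stretch is the pair of hydrogens between their old and new partners: 25% into the stretch of the path in which the bonds change, the electronic energy at B3LYP-D3(BJ)/def2-SVP in the gas phase stands at 51.4 kcal/mol above the complex of the two partners; H5-C8 is 1.61 Å long (bond order 0.13), H1-O9 is 1.56 Å long (0.11), C5-H5 is 1.11 Å long (0.81), C1-H1 is 1.10 Å long (0.82).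

Where is the top? The calculation puts it so: the transition state lies at 52% of the stretch of the path in which the bonds change. The climb to it comes out as a barrier of 83.1 kcal/mol in electronic energy above the complex of the two partners at B3LYP-D3(BJ)/def2-SVP in the gas phase. A second level on the same geometry gives a barrier of 87.8 kcal/mol in electronic energy above the complex of the two partners at ωB97M-V/def2-TZVP//B3LYP-D3(BJ)/def2-SVP in the gas phase. On the height, the blind forecast of 75.0 kcal/mol for the barrier in electronic energy above the complex of the two partners at B3LYP-D3(BJ)/def2-SVP in the gas phase came out 8.1 kcal/mol too low. On the position, the blind forecast that the transition state would be late holds: judged by how far the bond changes have come, the transition state is late.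

Next to look at is the product end, where H1 and H5 sit on the former acid: 98% into the stretch of the path in which the bonds change, the electronic energy at B3LYP-D3(BJ)/def2-SVP in the gas phase stands at 68.1 kcal/mol above the complex of the two partners; H5-C8 is 1.10 Å long (bond order 0.86), H1-O9 is 0.97 Å long (0.79), C5-H5 is 1.81 Å long (0.06), C1-H1 is 1.84 Å long (0.07).

Do the two transfers go one behind the other? For the methyl hydrogen the calculation finds that C1-H1 reaches half of its change at 46% of the stretch of the path in which the bonds change, and for the new bond at the carbonyl carbon that H5-C8 reaches half of its change at 48% of that stretch. On the sequence, the blind forecast that C1-H1 would change before H5-C8 along the path stays open: the calculation does not settle it. On the shape of the path, the forecast that the path would run in two stages does not hold: the path runs in one stage.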